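In `COC(OC)[C:9]1=[CH:5][CH2:4][S:8][CH:2]=[CH:3]1>>COC(OC)/[C:9]([CH:5]=[CH2:4])=[CH:3]/[CH:2]=[S:8]` one bond has to break, S8-C4, and none has to form. The six-membered ring of S8, C2, C3, C9, C5 and C4 opens at that bond. The drawn structures also show a new arrangement of the remaining ring bonds: S8-C2 rises to a double bond, C4-C5 rises to a double bond and C9-C3 rises to a double bond, while C5-C9 drops to a single bond and C3-C2 drops to a single bond. The dimethoxymethyl group on C9 keeps all its bonds as drawn. The step drawn here, read from left to right, is a six-electron ring opening of a 2H-thiopyran, in which the bond from sulfur to the saturated ring carbon breaks, to an open-chain thiocarbonyl compound with a cis middle double bond.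

The saddle point and the minima on both sides were optimised at B3LYP-D3(BJ)/def2-SVP in the gas phase, and each further level here is a single point on those geometries. How high does the saddle point stand above the ring at each level? What energy separates the ring from the open chain, and how far does each barrier lie from the value at the geometry's own level?

For the numbers that follow, the level is B3LYP-D3(BJ)/def2-SVP in the gas phase, the energies are given in electronic energy and a barrier is counted from the reactant at its lowest located minimum, unless something else is named. For this step the calculation finds a 23.5 kcal/mol barrier above the reactant at its lowest located minimum, in electronic energy at B3LYP-D3(BJ)/def2-SVP in the gas phase. A single point on the same structures yields a 23.4 kcal/mol barrier above the reactant at its lowest located minimum, in electronic energy at B3LYP/def2-SVP//B3LYP-D3(BJ)/def2-SVP in the gas phase. Another single point brings a 29.0 kcal/mol barrier above the reactant at its lowest located minimum, in electronic energy at M06-2X/6-311+G(d,p)//B3LYP-D3(BJ)/def2-SVP in the gas phase. The next level delivers a 30.2 kcal/mol barrier above the reactant at its lowest located minimum, in electronic energy at M06-2X/def2-TZVP//B3LYP-D3(BJ)/def2-SVP in the gas phase. The remaining level supplies a 30.6 kcal/mol barrier above the reactant at its lowest located minimum, in electronic energy at ωB97X-D/def2-TZVP//B3LYP-D3(BJ)/def2-SVP in the gas phase.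

Now the two minima, the ring `COC(OC)C1=CCSC=C1` and the open chain `C=C/C(=C\C=S)C(OC)OC`. The optimised structures show a reaction energy that comes to 13.5 kcal/mol between the reactant and the product, each at its lowest located minimum, in electronic energy at B3LYP-D3(BJ)/def2-SVP in the gas phase. The single points, in the same order, open with a reaction energy that comes to 11.7 kcal/mol between the reactant and the product, each at its lowest located minimum, in electronic energy at B3LYP/def2-SVP//B3LYP-D3(BJ)/def2-SVP in the gas phase. Next stands a reaction energy that comes to 16.8 kcal/mol between the reactant and the product, each at its lowest located minimum, in electronic energy at M06-2X/6-311+G(d,p)//B3LYP-D3(BJ)/def2-SVP in the gas phase. After it comes a reaction energy that comes to 17.8 kcal/mol between the reactant and the product, each at its lowest located minimum, in electronic energy at M06-2X/def2-TZVP//B3LYP-D3(BJ)/def2-SVP in the gas phase. The series closes with a reaction energy that comes to 18.3 kcal/mol between the reactant and the product, each at its lowest located minimum, in electronic energy at ωB97X-D/def2-TZVP//B3LYP-D3(BJ)/def2-SVP in the gas phase.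

The barriers can now be set against the geometry's own level, one level at a time. In the same order, from B3LYP-D3(BJ)/def2-SVP to B3LYP/def2-SVP//B3LYP-D3(BJ)/def2-SVP the barrier, counted from the reactant at its lowest located minimum, moves by 0.1 kcal/mol: the two values count as about the same; both barriers are in electronic energy in the gas phase. Next, from B3LYP-D3(BJ)/def2-SVP to M06-2X/6-311+G(d,p)//B3LYP-D3(BJ)/def2-SVP the barrier, counted from the reactant at its lowest located minimum, rises by 5.5 kcal/mol; both barriers are in electronic energy in the gas phase. Then from B3LYP-D3(BJ)/def2-SVP to M06-2X/def2-TZVP//B3LYP-D3(BJ)/def2-SVP the barrier, counted from the reactant at its lowest located minimum, rises by 6.7 kcal/mol; both barriers are in electronic energy in the gas phase. Finally, from B3LYP-D3(BJ)/def2-SVP to ωB97X-D/def2-TZVP//B3LYP-D3(BJ)/def2-SVP the barrier, counted from the reactant at its lowest located minimum, rises by 7.1 kcal/mol; both barriers are in electronic energy in the gas phase.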